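`CC(=O)[N-:8]/[N+:6](C)=[N:9]/C1CC1.[CH:1]#[CH:3]`

Reading the drawing first. N8 carries the acetyl group and the negative charge, N6 in the middle carries the methyl group and the positive charge, and N9 carries the cyclopropyl group. The other molecule is acetylene, with nothing but a hydrogen on each of C1 and C3. The step as drawn: `CC(=O)[N-:8]/[N+:6](C)=[N:9]/C1CC1.[CH:1]#[CH:3]>>CC(=O)[N:8]1[N:6](C)[N:9](C2CC2)[CH:1]=[CH:3]1`.

The step drawn here, read from left to right, is a 1,3-dipolar cycloaddition of an azimine to an alkyne.

Two bonds form, N9-C1 and N8-C3. N9-N6 drops to a single bond, and C1-C3 drops to a double bond. The product holds a five-membered ring with three nitrogens in a row.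

The forecaster reasoned that the acetyl group would draw the negative charge into its carbonyl. That should stabilise the azimine and make it less nucleophilic toward acetylene, which should push the barrier up. The forecaster reasoned that acetylene is unactivated and that its triple bond has to bend on the way to the saddle point.

The forecaster argued that two strong carbon-nitrogen sigma bonds are gained for a weak nitrogen-nitrogen pi bond and one pi bond of the alkyne. Quenching the charge separation should help as well. Three adjacent nitrogen lone pairs in a small ring should count against that, and so should the partial loss of the acyl stabilisation. The balance should still be downhill.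

For what follows, energies are given in electronic energy at ωB97M-V/def2-TZVP//B3LYP-D3(BJ)/def2-SVP in the gas phase, unless something else is named, and a barrier is counted from the separated molecules. The calculation puts this saddle point at a barrier in electronic energy above the separated molecules at ωB97M-V/def2-TZVP//B3LYP-D3(BJ)/def2-SVP in the gas phase that comes to 13.9 kcal/mol. On the height of the climb, the blind forecast of 17.0 kcal/mol for the barrier in electronic energy above the separated molecules at ωB97M-V/def2-TZVP//B3LYP-D3(BJ)/def2-SVP in the gas phase lies 3.1 kcal/mol over the calculated value.

The same saddle point also carries a barrier in electronic energy above the complex of the two partners at ωB97M-V/def2-TZVP//B3LYP-D3(BJ)/def2-SVP in the gas phase that comes to 19.6 kcal/mol. Counted from the complex of the two partners the barrier in electronic energy at B3LYP-D3(BJ)/def2-SVP in the gas phase is 8.2 kcal/mol higher than counted from the separated molecules. Keep basis-set superposition in mind: with a double-zeta basis, partners that sit close use each other's basis functions, so the complex and the saddle point both come out a few kcal/mol too low relative to the separated molecules.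

Next, keep the structures fixed and change only the energy method. On the geometries optimised at B3LYP-D3(BJ)/def2-SVP, the saddle point's and those of the minima on both sides, the barrier in electronic energy above the separated molecules in the gas phase comes to 7.8 kcal/mol at B3LYP-D3(BJ)/def2-SVP, 14.1 kcal/mol at B3LYP/6-31G(d), 12.5 kcal/mol at B3LYP-D3(BJ)/def2-TZVP and 13.9 kcal/mol at ωB97M-V/def2-TZVP. Two shifts go in these notes. In electronic energy in the gas phase, the change from B3LYP-D3(BJ)/def2-SVP to B3LYP/6-31G(d)//B3LYP-D3(BJ)/def2-SVP raises the barrier, counted from the separated molecules, by 6.3 kcal/mol. In electronic energy in the gas phase, the change from B3LYP-D3(BJ)/def2-SVP to B3LYP-D3(BJ)/def2-TZVP//B3LYP-D3(BJ)/def2-SVP raises the barrier, counted from the separated molecules, by 4.7 kcal/mol.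

Where does the step lead? The path ends with a -50.2 kcal/mol reaction energy in electronic energy between the minima at the two ends of the path at ωB97M-V/def2-TZVP//B3LYP-D3(BJ)/def2-SVP in the gas phase. The geometry's own method gives a -49.8 kcal/mol reaction energy in electronic energy between the minima at the two ends of the path at B3LYP-D3(BJ)/def2-SVP in the gas phase. The two sides show a -65.2 kcal/mol reaction energy in electronic energy between the separate, relaxed molecules of the two sides at ωB97M-V/def2-TZVP//B3LYP-D3(BJ)/def2-SVP in the gas phase. The blind forecast of -42.0 kcal/mol for the reaction energy in electronic energy between the separate, relaxed molecules of the two sides at ωB97M-V/def2-TZVP//B3LYP-D3(BJ)/def2-SVP in the gas phase lies 23.2 kcal/mol over the calculated value.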